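Let us begin with what the forecaster had in front of it: the structures, the bonds that change, the level and the medium, and the questions we asked. It had no number from the calculation, no energy, no length, no orbital. We put on the board just what it saw: `[CH2:7]=[CH:6][CH:1]=[O:9].CS/[CH:3]=[CH:4]/C>>CS[C@H:3]1[O:9][CH:1]=[CH:6][CH2:7][C@@H:4]1C`. The step drawn here, read from left to right, is a hetero-Diels-Alder reaction of a heterodiene with an alkene. The donor group on the alkene sits under the heterodiene's two inner atoms, and the group on the alkene's other carbon points away from them. Partner A is `[CH2:7]=[CH:6][CH:1]=[O:9]`, which bears C1, C6, C7 and O9, and partner B is `C/[CH:4]=[CH:3]/SC`, which bears C3 and C4.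

Let us read the drawing slowly. Two bonds form, C7-C4 and O9-C3. The chain O9, C1, C6, C7 meets the two alkene carbons C3 and C4 at its ends, so a six-membered ring closes. Within that ring C6-C1 rises to a double bond, while C7-C6 and C1-O9 each drop to a single bond, and C4-C3 drops to a single bond too. The methyl group stays on C4. In the product, C3 carries both O9 and the sulfur.

Now we follow the forecaster. The forecaster reasoned that the sulfur on C3 would polarise the alkene, with C4 as the nucleophilic end and C3 as the cation-like end. The forecaster reasoned that C7 should be the electrophilic end of the heterodiene and O9 its nucleophilic end. The forecaster expected C7-C4 to be fairly advanced at the transition state. The forecaster expected O9-C3 to stay quite long, since oxygen should be a weaker nucleophile than a carbon end and the sulfur should stabilise C3. The forecaster reasoned that this pairing of heterodiene and sulfur-bearing alkene would set the size of the barrier in enthalpy. The forecaster judged the transition state to be early, given the long lagging bond and a heterodiene that should keep its reactant geometry.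

Now we turn to the calculation. It locates a saddle point with a single imaginary frequency of 256i cm-1. Take the carbon end of the new ring. The optimised structure has C7-C4 measuring 1.81 Å at the transition state. The forecast of 2.20 Å for C7-C4 came out 0.39 Å too long. Now the oxygen end. Here the same structure has O9-C3 measuring 2.72 Å. The forecast of 2.60 Å for O9-C3 came out 0.12 Å too short, which counts as a hit. To set both against the finished ring, the product has C7-C4 measuring 1.54 Å at the product end of the path and O9-C3 measuring 1.43 Å.

We also want a common scale for how far each bond has come, so we define one. By bond order is meant the Wiberg bond order in the IAO basis, by charge the IAO charge, at B3LYP-D3(BJ)/def2-SVP. On that scale the two new bonds stand at a C7-C4 bond order of 0.64 at the transition state and an O9-C3 bond order of 0.12. The chain of partner A shows a C6-C1 bond order of 1.33, a C7-C6 bond order of 1.29 and a C1-O9 bond order of 1.57. The alkene of partner B shows a C4-C3 bond order of 1.31. C7-C4 has covered 64% of the way to its product bond order, and O9-C3 has covered 13% of the way to its product bond order. On average the two forming bonds stand at 38% of their change in bond order, and the calculation assigns a synchronicity of 0.33 at the transition state. The blind forecast that the transition state would be early holds: the transition state is early. In the motion across the saddle point, C7-C4 makes up 87% of the stretching of the two forming bonds in the imaginary mode.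

Next we write up the frontier orbitals of the separate partners. Partner A has the HOMO of partner A at -7.2 eV at B3LYP-D3(BJ)/def2-SVP and the LUMO of partner A at -2.1 eV at B3LYP-D3(BJ)/def2-SVP. Partner B has the HOMO of partner B at -5.7 eV at B3LYP-D3(BJ)/def2-SVP and the LUMO of partner B at 0.2 eV at B3LYP-D3(BJ)/def2-SVP. Pairing them across, the gap from the HOMO of partner A to the LUMO of partner B at B3LYP-D3(BJ)/def2-SVP, 7.3 eV, is larger than the gap from the HOMO of partner B to the LUMO of partner A at B3LYP-D3(BJ)/def2-SVP, 3.6 eV.

What happens to charge on the way to the saddle point? Partner B has given up 0.33 e of charge at the transition state, and partner A has taken up 0.33 e of charge at the transition state. At the oxygen of partner A we read O9 with a charge of -0.42 e at the reactant end of the path and O9 with a charge of -0.52 e at the transition state.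

That leaves the energies, which we have kept back until now. The setting, unless another is named: enthalpy, ωB97M-V/def2-TZVP//B3LYP-D3(BJ)/def2-SVP, the gas phase, with a barrier measured from the separated molecules. Over the whole step the calculation reaches a reaction energy that comes to -27.5 kcal/mol between the separate, relaxed molecules of the two sides, in enthalpy at ωB97M-V/def2-TZVP//B3LYP-D3(BJ)/def2-SVP in the gas phase. Next we pull the transition state apart into its two distorted partners. The 21.0 kcal/mol of electronic energy to distort partner A, the 16.5 kcal/mol of electronic energy to distort partner B and the electronic interaction energy of -28.7 kcal/mol between them add up to the barrier of 8.8 kcal/mol in electronic energy above the separated molecules at B3LYP-D3(BJ)/def2-SVP in the gas phase. The number we write at the bottom of the board is a barrier that comes to 17.6 kcal/mol above the separated molecules, in enthalpy at ωB97M-V/def2-TZVP//B3LYP-D3(BJ)/def2-SVP in the gas phase. The blind forecast of 22.0 kcal/mol for the barrier in enthalpy above the separated molecules at ωB97M-V/def2-TZVP//B3LYP-D3(BJ)/def2-SVP in the gas phase came out 4.4 kcal/mol too high.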